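At the reactant end of the path, before any bond has started to change, there is one open chain. With its reacting atoms labelled, it is `CO/[C:9]([CH:6]=[CH2:2])=[CH:5]\COC/[CH:7]=[CH:8]/C(F)(F)F`. The other end of the path holds `CO[C:9]1=[CH:6][CH2:2][C@H:8](C(F)(F)F)[C@H:7]2COC[C@H:5]12`. The step drawn here, read from left to right, is an intramolecular Diels-Alder reaction.

What is the open chain made of? One part of it is a run of four carbons, C2, C6, C9 and C5, with double bonds drawn between C2 and C6 and between C9 and C5, and a single bond between C6 and C9. This run is the diene. Another part is a double bond between C7 and C8, the dienophile. A tether of three atoms, a methylene group, an oxygen and a second methylene group, links C5 to C7. Diene and dienophile therefore belong to one molecule.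

What sits on the reacting atoms? C2 is a methylene end with two hydrogens. C6 carries one hydrogen. C9, an inner carbon of the diene, bears the methoxy group. C5 carries one hydrogen and the tether. On the dienophile, C7 carries one hydrogen and the tether, and C8 carries one hydrogen and the trifluoromethyl group.

Which bonds change? Two bonds form: C2-C8 is a new bond, and C5-C7 is a new bond. C6-C9 rises to a double bond. C2-C6 drops to a single bond, C9-C5 drops to a single bond, and C8-C7 drops to a single bond. No atom is lost, and reactant and product are isomers.

What does the product look like? It has a six-membered ring of carbon atoms and a five-membered ring that holds the oxygen. The two rings share one bond. That shared bond is the new bond C5-C7. Going round the carbon ring, the atoms are C9, C6, C2, C8, C7 and C5. The methoxy group remains on C9, at one end of the double bond C6-C9. The trifluoromethyl group remains on C8, next to C7. C5, C7 and C8 are drawn as stereocentres, each with one hydrogen.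

At B3LYP-D3(BJ)/def2-SVP in the gas phase: electronic energies, counted from the minimum at the reactant end of the path; a bond's progress is the share made of its change in Wiberg bond order between the path's two ends. 15.0 kcal/mol is the barrier, -43.0 kcal/mol the reaction energy. At the saddle point C2-C8 measures 2.42 Å (bond order 0.28) and C5-C7 measures 2.16 Å (bond order 0.36).

The 166 steps of its class, computed alike, have a median of 35% for how far the two forming bonds have come at the saddle point, and eight of ten lie between 33% and 38%; here it is 32% on the mean: this step lies at the lower edge of that span, within a point of its end. These steps split at their median reaction energy, -36.3 kcal/mol: the more downhill half has its saddle points at a median of 34%, the other half at 37%: in this class the bonds have come less far at the saddle points of the more downhill steps; this step is of the more downhill half. Over 87 classes computed alike the classes' saddle points lie at a median of 27% in the most downhill third of the classes, by their median reaction energies (-107.9 kcal/mol to -31.5 kcal/mol), of 39% in the middle third and of 51% in the third at the uphill end (-9.5 kcal/mol to +39.7 kcal/mol); this step's class, at -36.3 kcal/mol, stands in the first third; for related steps textbooks know this direction, the more downhill the earlier the saddle point, as the Hammond postulate. Eight of ten or more of the steps of this step's class keep within 3 points of its median; allow for as much on a next step of the class; less far the more downhill that next step is.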